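In `C[C:4]1=[CH:8][C@@H:7](Cc2ccccc2)[O:1]1`, a methyl group sits on C4, a benzyl group and a hydrogen sit on C7, and C8 carries a single hydrogen. The oxygen O1 links C4 to C7, and a double bond joins C4 to C8. The ring as drawn has four atoms, one of them oxygen. The step as drawn is `C[C:4]1=[CH:8][C@@H:7](Cc2ccccc2)[O:1]1>>C[C:4](/[CH:8]=[CH:7]/Cc1ccccc1)=[O:1]`. As drawn, from left to right, this step is a four-electron ring opening of a 2H-oxete. O1-C7 breaks and the ring opens. O1-C4 rises to a double bond, C8-C7 rises to a double bond, and C4-C8 drops to a single bond. In the product, C4 bears the methyl group and the carbonyl oxygen, and the benzyl group stays on the alkene carbon C7, with the new double bond drawn trans.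

How long is the breaking bond at the saddle point? How far have the four bonds travelled there, and does anything happen on the path apart from one sweep of all of them? The calculation locates this saddle point with a single imaginary frequency of 581i cm-1. The breaking bond starts with an O1-C7 distance of 1.48 Å at the reactant end of the path and stands with an O1-C7 distance of 2.00 Å at the transition state. The charges are IAO charges and the bond orders are of Wiberg's kind, in the IAO basis, at B3LYP-D3(BJ)/def2-SVP. O1-C7 has covered 48% of the way to its product bond order at the transition state, with O1-C7 with a bond order of 0.50. The same structure has O1-C4 with a bond order of 1.36, C8-C7 with a bond order of 1.26 and C4-C8 with a bond order of 1.46. Where does this structure lie between the two ends of the path? The saddle point is central, and along the path the bonds change in one stage.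

What happens to the charge at the two ends of the breaking bond? The oxygen end shows -0.39 e on O1 at the reactant end of the path and -0.45 e on O1 at the transition state. The carbon end shows 0.13 e on C7 at the reactant end of the path and 0.11 e on C7 at the transition state.

How high is the climb to the saddle point, and where does the step end? Energies are given in free energy (harmonic, 1 M) at ωB97M-V/def2-TZVP//B3LYP-D3(BJ)/def2-SVP in the gas phase, unless something else is named, and a barrier is counted from the minimum at the reactant end of the path. The step has a barrier in free energy (harmonic, 1 M) above the minimum at the reactant end of the path at ωB97M-V/def2-TZVP//B3LYP-D3(BJ)/def2-SVP in the gas phase that comes to 25.0 kcal/mol. Its end point comes with a reaction energy of -25.1 kcal/mol in free energy (harmonic, 1 M) between the minima at the two ends of the path at ωB97M-V/def2-TZVP//B3LYP-D3(BJ)/def2-SVP in the gas phase.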